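Faced with `CCC[NH2+:6][C@@:1](OC)(C1(NC(=O)[C@@H](N)CC(=O)OC)CCCCCCC1)[O-:3].c1cc[nH:11][c:7](=[O:4])c1>>CCC[NH:6][C@@:1](OC)(C1(NC(=O)[C@@H](N)CC(=O)OC)CCCCCCC1)[OH:3].c1cc[n:11][c:7]([OH:4])c1`, the forecaster thought at once of a base and an acid sitting in one molecule. It reasoned that the alkoxide at O3 was an aggressive base and the ammonium at N6 a good acid.

What happens here is a proton relay through 2-pyridone that turns a zwitterionic tetrahedral adduct into the neutral one.

Take the left-hand side plainly. The substrate has a tetrahedral carbon, C1, that bears O3, N6, a methoxy group and one carbon of a ring. That ring is an eight-membered carbon ring, and the ring carbon in question also carries an amide nitrogen. O3 carries the negative charge. N6 carries the positive charge, a propyl group and two hydrogens, one of them H6. The pyridone is a six-membered ring. In it, N11 bears H11, and the neighbouring carbon C7 bears O4 as a carbonyl. As drawn, two bonds form, O3-H11 and H6-O4, and two break, N6-H6 and N11-H11. On the right-hand side, O3 and O4 each carry a hydrogen, N6 is a neutral amine nitrogen, and N11 bears no hydrogen.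

The forecaster reasoned that neutralising these charges in the gas phase would release a large amount of energy. It argued that this gain should far outweigh the cost of the tautomer change in the pyridone. The forecaster expected the barrier to be mostly the cost of moving H11 from N11 to O3 over a short distance. The forecaster judged the charge on O3 to be the main driving force, so H11 should move first. It expected an early transition state since the step should release so much energy. At the transition state it expected N11-H11 to be stretched and O3-H11 to be shortened. H11 should sit slightly closer to N11 than to O3.

Now for the calculation. Behind both energies and geometries stands OrbMol v2 (a neural network potential). In what comes next, gas-phase electronic energy is meant, counted from the minimum at the start of the path; in that minimum the molecules lie together as a single complex.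

How high is the step? The computation yields a 3.9 kcal/mol barrier. The blind guess of 2.5 kcal/mol for the barrier was 1.4 kcal/mol too low. Beside that stands a reaction energy that comes to -3.5 kcal/mol between the path's two minima, where the products stay together as one complex. A single arrangement and conformer of the partners was followed, and a lower one is not ruled out.

Then the bonds themselves, and here Wiberg bond orders come from GFN2-xTB. For the proton on N6 there is N6-H6 measuring 1.04 Å in the path's first minimum, then N6-H6 measuring 1.10 Å in the transition state. For its new partner O4, the structures have H6-O4 of length 1.00 Å at the product end, set against H6-O4 measuring 1.49 Å at the transition state. The saddle point puts an N6-H6 bond order of 0.69 beside an H6-O4 bond order of 0.20. Among the bonds between heavy atoms, the same structure has a C1-O3 bond order of 1.14, a C1-N6 bond order of 0.83 and an O4-C7 bond order of 1.35.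

That brings us to H11, the proton the forecaster cared about. Around it the saddle point has an O3-H11 bond order of 0.50 and an N11-H11 bond order of 0.36. For the bond that forms to H11, the calculation returns O3-H11 of length 0.99 Å in the path's last minimum, set against O3-H11 measuring 1.15 Å in the transition structure. The guess of 1.30 Å for O3-H11 ended up 0.15 Å too long. Beside the other bond that forms, O3-H11 at the transition state, 1.15 Å, is shorter than H6-O4, 1.49 Å. That leaves N11, with N11-H11 at 1.05 Å at the reactant end, then N11-H11 measuring 1.35 Å at the saddle point. The forecast of 1.20 Å for N11-H11 came out 0.15 Å too short. The potential imitates ωB97M-V in def2-TZVPD. A correction fitted to DFT on like steps lowered the energy of the saddle point by three tenths of a kcal/mol. Electronic energies include no zero-point energy, while a hydrogen moves in this step.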